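Draw the starting material, `[CH2:1]=[CH:8][O:7][CH2:5]/[CH:6]=[CH:4]\C[Si](C)(C)C`, and read along the chain. One end is a vinyl ether: C1 is a methylene end, double-bonded to C8, and C8 carries O7. O7 is joined to C5, a methylene group, and C5 is joined to C6. C6 is double-bonded to C4, and C4 carries the trimethylsilylmethyl group. On that double bond the trimethylsilylmethyl group and C5 stand on the same side, as the drawing shows. C1 and C8 carry hydrogens and nothing else, so the one substituent on the reacting chain sits on C4.

The name for this change is a Claisen rearrangement. C1-C4 forms and O7-C5 breaks. C8-O7 rises to a double bond, C5-C6 rises to a double bond, C1-C8 drops to a single bond, and C6-C4 drops to a single bond. The reacting atoms C1, C8, O7, C5, C6 and C4 form a ring of six atoms at the transition state. The product is an aldehyde, and C4 is now a stereocentre.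

Both paths make and break the same bonds, and they go by the shape of that ring: one is the boat, the other the chair. The boat path leads to `[CH2:5]=[CH:6][C@@H:4]([CH2:1][CH:8]=[O:7])C[Si](C)(C)C`, the chair path to `[CH2:5]=[CH:6][C@H:4]([CH2:1][CH:8]=[O:7])C[Si](C)(C)C`. The two drawn products are mirror images, and the handedness drawn at C4 is arbitrary: the starting material is achiral, so each path gives both enantiomers.

The forecaster reasoned that the partial bonds in a chair would be staggered. It reasoned that the two ends of a boat would eclipse each other. The forecaster expected a flagpole contact in the boat between the group on C4 and the vinyl ether end. The forecaster judged that the cis double bond would force the group on C4 toward a pseudo-axial position in the chair. That should erode part of the chair's advantage. The forecaster thought that the trimethylsilylmethyl group would add a cost in either shape, and that it would leave the preference standing. The forecaster argued that the unsubstituted vinyl ether end would add no penalty to the chair. The forecaster expected that the chair path would have the lower barrier and put a figure on the gap.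

Unless something else is named, an energy here is an electronic energy at ωB97M-V/def2-TZVP on geometries from B3LYP-D3(BJ)/def2-SVP in the gas phase, and a barrier is counted from the reactant at its lowest located minimum. The blind forecast that the chair path would have the lower barrier holds: the barrier in electronic energy above the reactant at its lowest located minimum at ωB97M-V/def2-TZVP//B3LYP-D3(BJ)/def2-SVP in the gas phase on the chair path, 34.4 kcal/mol, is lower than that on the boat path, 39.2 kcal/mol. On the size of the gap, the blind forecast of 4.0 kcal/mol for the gap by which the chair path would lie below the other, both barriers taken in electronic energy above the reactant at its lowest located minimum at ωB97M-V/def2-TZVP//B3LYP-D3(BJ)/def2-SVP in the gas phase, came out 0.8 kcal/mol too small, which counts as a hit.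

In the calculation, the chair path is favoured over the boat path, of the paths computed, and the barrier in electronic energy above the reactant at its lowest located minimum at ωB97M-V/def2-TZVP//B3LYP-D3(BJ)/def2-SVP in the gas phase of the boat path lies 4.8 kcal/mol above that of the chair path. Next come the products: the reaction energy in electronic energy between the separate, relaxed molecules of the two sides at ωB97M-V/def2-TZVP//B3LYP-D3(BJ)/def2-SVP in the gas phase on the chair path, -13.7 kcal/mol, and that on the boat path, -13.7 kcal/mol, are about the same.

What sets the two transition states apart? For that question the bond orders come in, and by bond order is meant the Wiberg bond order in the IAO basis, by charge the IAO charge, at B3LYP-D3(BJ)/def2-SVP. The transition state is central in both paths. The two paths are about the same in the share of its change in bond order that C1-C4 has made, the charge on C1, the charge on O7, the charge on C5 and the charge on C4, all at the transition state.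

The bond to look at next is O7-C5. At the chair transition state, O7-C5 is further along than C1-C4, and at the boat transition state, O7-C5 is further along than C1-C4. Taking the breaking bond on its own, the share of its change in bond order that O7-C5 has made at the boat transition state, 65%, is larger than that at the chair transition state, 57%.

The geometries come with barriers of their own: the barrier in electronic energy above the reactant at its lowest located minimum at B3LYP-D3(BJ)/def2-SVP in the gas phase on the chair path, 29.4 kcal/mol, is lower than that on the boat path, 33.1 kcal/mol.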